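The 1,3-dioxolan-2-yl member: `C1COC([C:5]#[N+:2][S-:3])O1.CS[CH:6]=[CH2:8]>>CS[C@@H:6]1[S:3][N:2]=[C:5](C2OCCO2)[CH2:8]1`. The 2-fluorophenyl member: `Fc1ccccc1[C:5]#[N+:2][S-:3].CS[CH:6]=[CH2:8]>>CS[C@H:6]1[S:3][N:2]=[C:5](c2ccccc2F)[CH2:8]1`. One class holds both reactions shown: taken from left to right as drawn, either one is a 1,3-dipolar cycloaddition of a nitrile sulfide to an alkene.

One group is exchanged between the two structures: the 1,3-dioxolan-2-yl member carries a 1,3-dioxolan-2-yl ring on C5, and the 2-fluorophenyl member carries a 2-fluorophenyl ring there. The left-hand side of each reaction holds two molecules. One is the nitrile sulfide, in which N2 stands between C5 and S3, C5-N2 is drawn as a triple bond, N2 bears a formal positive charge and S3 a formal negative charge. The other is the alkene, with C8-C6 drawn as a double bond, C8 as its methylene end and a methylsulfanyl group on C6. The right-hand side holds one molecule with a five-membered ring of S3, N2, C5, C8 and C6, and it has no formal charges. Two bonds form, C5-C8 and S3-C6, and these close the ring. C5-N2 drops to a double bond, and C8-C6 drops to a single bond. On both sides the exchanged group sits directly on C5, an atom whose bonds change. In the 1,3-dioxolan-2-yl member, the atom bound to C5 is the ring carbon between the two oxygens. In the 2-fluorophenyl member, it is a benzene ring carbon, and the fluorine stands on the ring carbon next to it.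

The four numbers rest on the structures optimised at B3LYP-D3(BJ)/def2-SVP; for both members the reaction energy is taken between the separate, relaxed molecules of the two sides, right-hand side less left-hand side; lower means further towards the negative; at 1.0 kcal/mol or less apart, two reaction energies are too close to call; what is compared throughout is the electronic reaction energy in the gas phase. At B3LYP-D3(BJ)/def2-SVP, -52.8 kcal/mol is computed as the reaction energy of the 1,3-dioxolan-2-yl member, -45.1 kcal/mol as that of the 2-fluorophenyl member; the two differ by 7.7 kcal/mol, with the 1,3-dioxolan-2-yl member the lower. At B3LYP-D3(BJ)/def2-TZVP the 1,3-dioxolan-2-yl member shows a reaction energy of -48.1 kcal/mol, the 2-fluorophenyl member one of -40.9 kcal/mol, so that the 1,3-dioxolan-2-yl member lies 7.2 kcal/mol lower. Subtracting the 1,3-dioxolan-2-yl member's reaction energy from the 2-fluorophenyl member's gives the energy of a formal exchange: the 2-fluorophenyl member's reaction forwards, the 1,3-dioxolan-2-yl member's backwards. From B3LYP-D3(BJ)/def2-SVP to B3LYP-D3(BJ)/def2-TZVP, +4.7 kcal/mol is the shift of the 1,3-dioxolan-2-yl member's reaction energy and +4.2 kcal/mol that of the 2-fluorophenyl member's; the difference reads +7.7 kcal/mol at B3LYP-D3(BJ)/def2-SVP and +7.2 kcal/mol at B3LYP-D3(BJ)/def2-TZVP and so changes by 0.5 kcal/mol. For 1,131 pairs from 621 reactions of the class, signs aside, the median is 3.6 kcal/mol for a reaction energy's shift and 0.5 kcal/mol for a difference's change, and 1.1 kcal/mol bounds the change in eight pairs out of ten; a lower member can be named at B3LYP-D3(BJ)/def2-SVP in 879 pairs: at B3LYP-D3(BJ)/def2-TZVP the same member is lower in 820, the other in none, and the call is too close in 59; that count includes this pair. For one more pair from the class, take the difference as it stands at B3LYP-D3(BJ)/def2-SVP and use that value at B3LYP-D3(BJ)/def2-TZVP: eight pairs out of ten stay within 1.1 kcal/mol; in 820 of the 879 ranked pairs the lower member stays the same; single reaction energies are shifted at least twice as much, 3.6 kcal/mol against 0.5 kcal/mol in the median; agreement between the two settings is counted; the accuracy of either level is a separate matter. This pair's own difference changes by 0.5 kcal/mol between the two settings, within the rule's 1.1 kcal/mol; and the 1,3-dioxolan-2-yl member keeps the lower reaction energy from B3LYP-D3(BJ)/def2-SVP to B3LYP-D3(BJ)/def2-TZVP.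

How often such an estimate holds was counted on some computed cases of the class; for further cases it may hold less often.

B3LYP-D3(BJ)/def2-TZVP puts the reaction energies too high: on the same geometries ωB97M-V/def2-TZVP gives -58.5 kcal/mol for the 1,3-dioxolan-2-yl member and -52.2 kcal/mol for the 2-fluorophenyl member.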